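`CCS[C@H]1C[C@@H:8]2[CH:5]=[N:2][C@@:7]1(C)[N:4]=[N:6]2>>CCS[C@H]1C[CH:8]=[CH:5][N:2]=[C:7]1C.[N:6]#[N:4]`

`C[C@@:7]12CC[C@@H:8]([CH:5]=[N:2]1)[N:6]=[N:4]2>>C[C:7]1=[N:2][CH:5]=[CH:8]CC1.[N:6]#[N:4]`

The two reactions shown share their class: either one, taken from left to right as drawn, is a retro-Diels-Alder loss of dinitrogen from the bridged adduct of an azine and an alkene or allene.

I start with the bridged skeleton that the ethylthio member and the hydrogen member share on the left-hand side. Two bridgehead carbons, C7 and C8, are tied together by three bridges of two atoms each: N4 and N6 joined by a double bond, N2 and C5 joined by a double bond, and a pair of saturated ring carbons. N4 and N2 sit on C7, which also carries a methyl group; N6 and C5 sit on C8. The right-hand side of each reaction holds two molecules: a six-membered ring with one nitrogen in it, and dinitrogen. In both members C7-N4 breaks and N6-C8 breaks. N4-N6 rises to a triple bond. C7-N2 rises to a double bond, C8-C5 rises to a double bond, and C5-N2 drops to a single bond. The one change from member to member lies on the saturated bridge, at the ring carbon bonded directly to C7. In the ethylthio member that carbon bears the ethylthio group, attached through sulfur; in the hydrogen member a hydrogen stands in its place. This carbon sits next to C7 on both sides of the reaction, and sulfur stands two bonds from C7.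

A difference of 1.0 kcal/mol or less is too close to call; above that, the lower reaction energy is the more negative or less positive one; neither the level nor the medium changes: each number is a reaction energy at B3LYP-D3(BJ)/def2-SVP in the gas phase; the four numbers rest on the structures optimised at B3LYP-D3(BJ)/def2-SVP, on which the harmonic frequencies are computed at the same level; a reaction energy is, for both members, the difference between the separate, relaxed molecules of the two sides, left-hand side subtracted from right-hand side; in the zero-point-corrected energy each molecule's electronic energy is raised by the zero-point energy of its harmonic vibrations.

In electronic energy the ethylthio member shows a reaction energy of -33.9 kcal/mol, the hydrogen member one of -31.6 kcal/mol; the difference comes to 2.3 kcal/mol, and the lower value belongs to the ethylthio member.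

Taken in the zero-point-corrected energy, the reaction energy is -37.8 kcal/mol in the ethylthio member's case and -35.7 kcal/mol in the hydrogen member's; the difference comes to 2.1 kcal/mol, and the lower value belongs to the ethylthio member.

The hydrogen member's reaction energy less the ethylthio member's equals the energy of an exchange on paper, in which the hydrogen member's reaction runs forwards and the ethylthio member's backwards.

The ethylthio member's reaction energy shifts by -3.9 kcal/mol between electronic energy and the zero-point-corrected energy; the hydrogen member's shifts by -4.1 kcal/mol; the difference reads +2.3 kcal/mol in electronic energy and +2.1 kcal/mol in the zero-point-corrected energy and so changes by 0.2 kcal/mol.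

In this class, where 416 pairs of 385 reactions are counted, a reaction energy shifts by 4.1 kcal/mol in the median, a difference by 0.1 kcal/mol (sizes only); eight in ten differences change by 0.2 kcal/mol at most; a lower member is named in electronic energy in 191 pairs; in the zero-point-corrected energy that member stays lower in 183, gives way in none, and the call is too close in 8; the pairs counted for the class include this pair.

Looking ahead to the next pair of this class, estimate the difference in the zero-point-corrected energy by the one in electronic energy; eight times out of ten the two lie within 0.2 kcal/mol; the ranking is kept in 183 of 191 ranked pairs; for a single reaction energy the median shift is 4.1 kcal/mol: at least twice a difference's 0.1 kcal/mol; whether the harmonic treatment is right in itself, these counts do not say.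

This pair: a change of 0.2 kcal/mol in the difference, within the 0.2 kcal/mol that covers eight pairs in ten; in electronic energy as in the zero-point-corrected energy, the lower reaction energy belongs to the ethylthio member.

How often such an estimate holds was counted on some computed cases of the class; for further cases it may hold less often.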